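Start at the reactant end of the path, before any bond has started to change. The reaction as drawn is `c1ccc(-[c:7]2nc[cH:5][n:9][n:8]2)cc1.C[C:4]#[C:1]Br>>C[c:4]1[c:7](-c2ccccc2)nc[cH:5][c:1]1Br.[N:9]#[N:8]`. As drawn, from left to right, this step is a Diels-Alder reaction of a triazine or pyridazine with an alkyne in which dinitrogen leaves in the same kinetic step. From the saddle point the path followed at this level leads down to the aromatic ring and N2 and passes the bicyclic adduct's geometry without stopping at a minimum.

In `c1ccc(-[c:7]2nc[cH:5][n:9][n:8]2)cc1` the six-membered ring holds three nitrogen atoms, with N8 and N9 side by side, and C7 bears the phenyl group. In `C[C:4]#[C:1]Br` a triple bond joins C4, which bears the methyl group, to C1, which bears the bromine. Trust only what the drawing settles. C7-C4 forms and C5-C1 forms; C7-N8 breaks and N9-C5 breaks. Each new bond joins a carbon of the alkyne to a ring carbon: C7-C4 at the carbon bearing the phenyl group, C5-C1 at the carbon bonded to N9. N8 and N9 leave as `N#N`. The four other atoms of the old ring, with C4 and C1, make up the six-membered ring of `Cc1c(Br)ccnc1-c1ccccc1`.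

The drawing is silent on when each of these changes happens and on what it costs, so the calculation has to be asked. Its conventions come first. Charges are IAO charges and bond orders are Wiberg bond orders in the IAO basis. The level is B3LYP-D3(BJ)/def2-SVP in the gas phase and the energies are given in electronic energy, unless something else is named; a barrier is counted from the complex of the two partners.

Where on the path does the transition state lie? The transition state lies at 13% of the stretch of the path in which the bonds change. At that spot, how far apart are C7 and C4, and how far apart are C5 and C1? 13% into the stretch of the path in which the bonds change, the electronic energy at B3LYP-D3(BJ)/def2-SVP in the gas phase stands at 27.7 kcal/mol above the complex of the two partners; C7-C4 is 2.43 Å long (bond order 0.23), C5-C1 is 2.04 Å long (0.41), C7-N8 is 1.38 Å long (1.22), N9-C5 is 1.39 Å long (1.23).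

How high is the climb to the transition state? The calculation gives a barrier in electronic energy above the complex of the two partners at B3LYP-D3(BJ)/def2-SVP in the gas phase that comes to 27.7 kcal/mol. Beside it stands a barrier in electronic energy above the complex of the two partners at ωB97M-V/def2-TZVP//B3LYP-D3(BJ)/def2-SVP in the gas phase that comes to 30.5 kcal/mol.

How far have the four forming and breaking bonds come at the transition state? The four forming and breaking bonds have made 19% of their change in bond order at the transition state, on average: by that measure (under 40% early, over 60% late) it is early; where it lies on the way, in per cent of the stretch, is another measure. Which has gone further there, C5-C1 or C7-N8? At the transition state, C7-N8 is less advanced than C5-C1.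

Do the forming and breaking bonds change together, or one after the other? Along the path C7-C4 changes before C7-N8, and along the path N9-C5 lags behind C5-C1. What of the two breaking bonds, C7-N8 and N9-C5? Along the path N9-C5 and C7-N8 change together. The path runs in two stages through a single transition state, with no minimum between them.

What is left of C7-N8 and N9-C5 further along the stretch, and what stands between C7 and C4? 50% into the stretch of the path in which the bonds change, the electronic energy at B3LYP-D3(BJ)/def2-SVP in the gas phase stands at 15.9 kcal/mol below the complex of the two partners; C7-C4 is 1.56 Å long (bond order 0.94), C5-C1 is 1.50 Å long (1.01), C7-N8 is 1.57 Å long (0.84), N9-C5 is 1.56 Å long (0.86). The point at 50% of that stretch is not the path's end: its energy stands 76.3 kcal/mol above the minimum at the product end of the path. The path closes with a reaction energy of -92.2 kcal/mol in electronic energy between the minima at the two ends of the path at B3LYP-D3(BJ)/def2-SVP in the gas phase.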